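`C[C:2](=[O:10])[C:9](c1ccco1)=[C:8]=[O:4].[CH:5]#[CH:7]>>C[c:2]1[o:10][cH:5][cH:7][c:8](=[O:4])[c:9]1-c1ccco1`

`CCC[C:9](=[C:8]=[O:4])[C:2](C)=[O:10].[CH:5]#[CH:7]>>CCC[c:9]1[c:8](=[O:4])[cH:7][cH:5][o:10][c:2]1C`

The pair shown is made of two reactions of a single class: from left to right as drawn, a [4+2] cycloaddition of an alpha-oxoketene with an alkyne to a 4H-pyran-4-one each time.

The single change between the two structures is the group on C9: a 2-furyl group in the 2-furyl member, a propyl group in the propyl member. The left-hand side of each member holds two molecules. One is the alpha-oxoketene, in which C9 carries that group and is bonded to the acetyl carbon C2, which bears a methyl group and O10, and by a double bond to the ketene carbon C8, which bears O4. The other is the alkyne, with a triple bond between C5 and C7. The right-hand side of each member is one molecule, holding a new six-membered ring with one oxygen in it. Two bonds form, O10-C5 and C8-C7, and the ring runs O10, C5, C7, C8, C9, C2. No pair of atoms bonded on the left is unbonded on the right. With the ring written in localised bonds, O10-C2 drops to a single bond, C9-C8 drops to a single bond, C2-C9 rises to a double bond, and C5-C7, triple on the left, is a double bond on the right. On both sides the changed group sits directly on C9, an atom whose bonds change; on the right C9 is a ring atom between C2 and C8.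

Lower means more negative or less positive, and a lower member is named only where the two differ by more than 1.0 kcal/mol; the four reaction energies are electronic energies, computed for the gas phase; for both members the reaction energy is taken between the separate, relaxed molecules of the two sides, right-hand side less left-hand side; the structures of reactants and products were optimised once, at B3LYP-D3(BJ)/def2-SVP, and both levels use them.

The reaction energies at B3LYP-D3(BJ)/def2-SVP are -68.0 kcal/mol (the 2-furyl member) and -65.8 kcal/mol (the propyl member); the difference comes to 2.2 kcal/mol, and the lower value belongs to the 2-furyl member.

For the reaction energy at ωB97M-V/def2-TZVP the calculation returns -59.5 kcal/mol for the 2-furyl member and -59.0 kcal/mol for the propyl member; neither is named as the lower, since 0.5 kcal/mol is too close to call.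

The propyl member's reaction energy less the 2-furyl member's equals the energy of an exchange on paper, in which the propyl member's reaction runs forwards and the 2-furyl member's backwards.

Putting ωB97M-V/def2-TZVP in place of B3LYP-D3(BJ)/def2-SVP shifts the 2-furyl member's reaction energy by +8.5 kcal/mol and the propyl member's by +6.8 kcal/mol; the difference was +2.2 kcal/mol and becomes +0.5 kcal/mol: a change of 1.7 kcal/mol.

For 333 pairs from 229 reactions of the class, the median sizes are 6.0 kcal/mol for the shift of a reaction energy and 0.6 kcal/mol for the change of a difference; in eight pairs out of ten the change stays at 1.4 kcal/mol or less; a lower member is named at B3LYP-D3(BJ)/def2-SVP in 217 pairs; at ωB97M-V/def2-TZVP that member stays lower in 194, gives way in none, and the call is too close in 23; this pair was itself counted.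

Looking ahead to the next pair of this class, the difference at ωB97M-V/def2-TZVP can be put equal to the one at B3LYP-D3(BJ)/def2-SVP, a rule that is off by 1.4 kcal/mol or less eight times out of ten; the lower member stays the lower in 194 of 217 pairs that can be ranked; the 0.6 kcal/mol of a difference compares with 6.0 kcal/mol for a reaction energy on its own: at least double; what is measured is the change of level, not the error of either level.

This pair's own difference changes by 1.7 kcal/mol between the two settings, outside the rule's 1.4 kcal/mol; and a ranking is possible at B3LYP-D3(BJ)/def2-SVP (the 2-furyl member lower) but not at ωB97M-V/def2-TZVP.

How often such an estimate holds was counted on some computed cases of the class; for further cases it may hold less often.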